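A: Start with `CC/[N:6]=[N:7]\[CH:5]=[CH:8]/[OH:9]` as drawn. N6 carries the ethyl group and is doubly bonded to N7. N7 is attached to C5, C5 is doubly bonded to C8, and C8 bears the hydroxyl group made of O9 and H9.

B: And on the other side of the arrow?

A: There we have `CC[NH:6]/[N:7]=[CH:5]\[CH:8]=[O:9]`. The former H9 now sits on N6, next to the ethyl group. So N6-H9 forms and O9-H9 breaks. In the chain, C8-O9 rises to a double bond, C8-C5 drops to a single bond, C5-N7 rises to a double bond and N7-N6 drops to a single bond.

B: Count the atoms that take part.

A: H9, O9, C8, C5, N7 and N6. The reacting atoms form a ring of six at the transition state.

B: What would one expect from the drawing alone?

A: The forecaster reasoned, mistakenly, that the two cis double bonds put O9 and N6 on the same side of the chain; of the two only C8-C5 helps, and the side that N6 takes depends on rotation about the C5-N7 single bond. From its premise the forecaster reasoned that H9 would have a short way to travel, and that the heavy atoms would hardly need to shift. A transfer between two electronegative atoms placed so close was expected to be cheap. The forecaster thought the ethyl group on N6 would cut the cost further.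

B: And the position of the saddle point?

A: The forecaster judged the product to be the more stable tautomer, so the transition state should lie near the reactant side. It pictured one motion in which the bond to oxygen would loosen while the bond to nitrogen would tighten. Neither change was expected to lead, and the path should have a single stage.

B: Then let us walk the path. Conventions, please.

A: For the energies, the level is B3LYP-D3(BJ)/def2-SVP in the gas phase and the energies are given in electronic energy, unless something else is named; a barrier is counted from the minimum at the reactant end of the path. For the bonding, charges are IAO charges and bond orders are Wiberg bond orders in the IAO basis.

B: Where does H9 stand near the start of the stretch?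

A: Look at its two contacts: at 2% of the stretch of the path in which the bonds change the electronic energy at B3LYP-D3(BJ)/def2-SVP in the gas phase is 7.2 kcal/mol above the minimum at the reactant end of the path, with N6-H9 at 1.92 Å (bond order 0.05), O9-H9 at 0.98 Å (0.80).

B: Now take me to the top and show me the same two distances.

A: In the calculation, at 71% of that stretch the energy is 24.7 kcal/mol, with N6-H9 at 1.31 Å (bond order 0.41), O9-H9 at 1.22 Å (0.45).

B: Is that point the saddle itself?

A: Yes, the transition state lies at 71% of the stretch of the path in which the bonds change.

B: State the climb as a barrier, then.

A: The path's own level yields a 24.7 kcal/mol barrier in electronic energy above the minimum at the reactant end of the path at B3LYP-D3(BJ)/def2-SVP in the gas phase. A single-point energy on the same geometries comes to a 28.8 kcal/mol barrier in electronic energy above the minimum at the reactant end of the path at ωB97M-V/def2-TZVP//B3LYP-D3(BJ)/def2-SVP in the gas phase.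

B: How does that sit against the estimate made from the drawing?

A: On the height, the blind forecast of 9.0 kcal/mol for the barrier in electronic energy above the minimum at the reactant end of the path at B3LYP-D3(BJ)/def2-SVP in the gas phase came out 15.7 kcal/mol too low.

B: How many stages does the profile have?

A: The blind forecast that the path would run in one stage holds: the path runs in one stage.

B: What about the place of the saddle point, judged by the bonds?

A: As to position, the forecast that the transition state would be early does not hold: judged by how far the bond changes have come, the transition state is central.

B: One question is left, the sequence of the two bonds to H9.

A: At the saddle point itself, at the transition state, O9-H9 and N6-H9 are about equally far along. Regarding the whole path, the blind forecast that the two bonds would change together along the path is left without a verdict here.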